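`C[B:3](C)[CH2:6]/[CH:1]=[CH:8]/c1cccc(Cl)c1`

Start with what is drawn. Boron B3 carries two methyl groups and one further carbon, the methylene C6. C6 is joined to C1. C1 is double-bonded to C8. C8 carries one hydrogen and a chlorophenyl ring. Here is the step: `C[B:3](C)[CH2:6]/[CH:1]=[CH:8]/c1cccc(Cl)c1>>C[B:3](C)[C@H:8](c1cccc(Cl)c1)[CH:1]=[CH2:6]`. As drawn, from left to right, this step is a 1,3-borotropic shift of an allylboron compound.

Now I read off the changes. B3-C8 forms. B3-C6 breaks. C1-C8 drops to a single bond. C6-C1 rises to a double bond. Boron ends up on C8, the ring carbon's neighbour in the drawing, and C6 becomes a methylene end. The two methyl groups stay on boron. I commit to that reading.

What should happen along the way? From the structures one would expect the empty orbital on boron to make the shift possible. The forecaster pictured boron in contact with C6 and C8 at once. The forecaster reasoned that both contacts had to be present together, so the two bonds should change together. It expected one transition state and no intermediate, so the path should run in one stage. The forecaster argued that the double bond would lose its conjugation with the ring. Boron would also move onto a secondary carbon. Those changes should make the transition state late. They should also raise the barrier.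

Now I walk the path. What follows is electronic energy at B3LYP-D3(BJ)/def2-SVP in the gas phase wherever nothing else is named, with each barrier counted from the minimum at the reactant end of the path. Bond orders are Wiberg bond orders in the IAO basis and charges are IAO charges.

I watch B3-C8 and B3-C6. At 51% of the stretch of the path in which the bonds change the electronic energy at B3LYP-D3(BJ)/def2-SVP in the gas phase is 12.9 kcal/mol above the minimum at the reactant end of the path, with B3-C8 at 2.05 Å (bond order 0.36), B3-C6 at 1.70 Å (0.74).

Where does the transition state lie? The transition state comes at 66% of the stretch of the path in which the bonds change. The blind forecast that the transition state would be late does not hold: judged by how far the bond changes have come at the transition state, 60% on average (under 40% early, over 60% late), the transition state is central; the per cent of the stretch says where it lies on the way, which is another measure.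

How high is it? The calculation gives a 12.8 kcal/mol barrier in electronic energy above the minimum at the reactant end of the path at ωB97M-V/def2-TZVP//B3LYP-D3(BJ)/def2-SVP in the gas phase. The path itself carries a 16.1 kcal/mol barrier in electronic energy above the minimum at the reactant end of the path at B3LYP-D3(BJ)/def2-SVP in the gas phase. The blind forecast of 20.0 kcal/mol for the barrier in electronic energy above the minimum at the reactant end of the path at B3LYP-D3(BJ)/def2-SVP in the gas phase lies 3.9 kcal/mol over the calculated value.

Do the two boron-carbon bonds change together or one after the other? The blind forecast that the two bonds would change together along the path is left without a verdict here. On the shape of the path, the forecast that the path would run in one stage holds: along the path the bonds change in one stage.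

I go back to B3-C8 and B3-C6 once more. At 99% of the stretch of the path in which the bonds change the electronic energy at B3LYP-D3(BJ)/def2-SVP in the gas phase is 8.7 kcal/mol above the minimum at the reactant end of the path, with B3-C8 at 1.61 Å (bond order 0.88), B3-C6 at 2.68 Å (0.11). At 99% of that stretch the path is not yet at its end: the energy there lies 3.1 kcal/mol above the minimum at the product end of the path. The calculation puts the step at a reaction energy in electronic energy between the minima at the two ends of the path at B3LYP-D3(BJ)/def2-SVP in the gas phase that comes to 5.6 kcal/mol.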